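The bonds to be made and broken can be read from the reaction as drawn, `C[C:5](C)=[CH2:10].O=[N+]([O-])c1ccc([C:7](=[O:9])[O:2][OH:3])cc1>>C[C:5]1(C)[CH2:10][O:3]1.O=[N+]([O-])c1ccc([C:7]([OH:9])=[O:2])cc1`: C10-O3, C5-O3 and H3-O9 form, and O3-O2 and O3-H3 break. The step drawn here, read from left to right, is an epoxidation of an alkene by a peracid (the Prilezhaev reaction). In the peracid `[O:9]=[C:7]([O:2][OH:3])c1ccc([N+](=O)[O-])cc1`, a benzene ring carries a nitro group para to C7. C7 bears O9 by a double bond and O2 by a single bond; O2 is joined to O3, and O3 carries H3. In the alkene `[CH2:10]=[C:5](C)C`, C5 and C10 share a double bond. C5 holds two methyl groups and no hydrogen, and C10 is the methylene end with two hydrogens. The two new bonds to O3 are therefore different bonds, and each needs its own account. The product `C[C:5]1(C)[CH2:10][O:3]1` contains a three-membered ring. O3 is the oxygen of that ring, bonded to C5 and to C10. H3 ends on O9 in the carboxylic acid `[O:2]=[C:7]([OH:9])c1ccc([N+](=O)[O-])cc1`, where O2 is now the carbonyl oxygen. Read from the drawing, O2-C7 rises to a double bond, C7-O9 drops to a single bond, and C10-C5 drops to a single bond. Four of the bonds that form or break contain O3, and the fifth, H3-O9, takes up the hydrogen that O3 gives away.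

What follows is electronic energy at B3LYP-D3(BJ)/def2-SVP in the gas phase, with each barrier counted from the complex of the two partners, wherever nothing else is named. The charges are IAO charges and the bond orders are of Wiberg's kind, in the IAO basis. To follow the path from the reactant end, the bonds to look at are C10-O3, C5-O3 and O3-O2. 26% into the stretch of the path in which the bonds change, the electronic energy at B3LYP-D3(BJ)/def2-SVP in the gas phase stands at 14.6 kcal/mol above the complex of the two partners; C10-O3 is 2.17 Å long (bond order 0.23), C5-O3 is 2.24 Å long (0.17), H3-O9 is 1.69 Å long (0.12), O3-H3 is 1.00 Å long (0.74), O3-O2 is 1.73 Å long (0.63). How high is the transition state? The calculation gives a 15.1 kcal/mol barrier at B3LYP-D3(BJ)/def2-SVP in the gas phase, in electronic energy, above the complex of the two partners. Beside it stands a 23.3 kcal/mol barrier at ωB97M-V/def2-TZVP//B3LYP-D3(BJ)/def2-SVP in the gas phase, in electronic energy, above the complex of the two partners. Where does the transition state lie? 33% of the stretch of the path in which the bonds change lies before the transition state. Judged by how far the bond changes have come at the transition state, 24% on average (under 40% early, over 60% late), the transition state is early; the per cent of the stretch says where it lies on the way, which is another measure. Which bonds have come further at the transition state? At the transition state, O3-H3 is less advanced than O3-O2, and at the transition state, O3-H3 is less advanced than C10-O3. Do the bonds change together or one after the other? Along the path O3-O2 changes before O3-H3, along the path O3-H3 lags behind C10-O3, and along the path H3-O9 and O3-H3 change together. Where along the path is each of these bonds half changed? O3-O2 is half changed at 38% of the stretch of the path in which the bonds change, C10-O3 is half changed at 47% of that stretch, and C5-O3 is half changed at 59% of that stretch. O3-H3 is half changed at 87% of that stretch. The path has a single stage. The next bonds to look at are O3-H3 and H3-O9. 75% into the stretch of the path in which the bonds change, the electronic energy at B3LYP-D3(BJ)/def2-SVP in the gas phase stands at 3.7 kcal/mol below the complex of the two partners; C10-O3 is 1.64 Å long (bond order 0.78), C5-O3 is 1.82 Å long (0.59), H3-O9 is 1.53 Å long (0.26), O3-H3 is 1.10 Å long (0.59), O3-O2 is 2.19 Å long (0.09). From the point at 75% of that stretch the energy has 55.1 kcal/mol yet to fall to the minimum at the product end of the path. For the step as drawn, the calculation finds a -58.8 kcal/mol reaction energy at B3LYP-D3(BJ)/def2-SVP in the gas phase, in electronic energy, between the minima at the two ends of the path.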